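How high is the barrier of this step? That is your question, and we will reach the answer by walking through the drawing, beginning with the step itself.

`O=S(=O)(C[C:5](c1ccsc1)=[O:1])c1ccccc1.[FeH2:4]<-1<-2(<-[C-]#[O+])<-[NH:8](CC[P:3]2(C(C)C)C(C)C)CC[P:7]1(C(C)C)C(C)C>>[FeH+:4]<-1<-2(<-[P:7](C(C)C)(CC[NH:8]1CC[P:3]2(C(C)C)C(C)C)C(C)C)<-[C-]#[O+].O=S(=O)(C[C@@H:5](c1ccsc1)[O-:1])c1ccccc1`

What happens here is the shift of a hydride from a pincer complex of iron to a carbonyl group, as far as the ion pair. The two drawn molecules lie together as a single complex at the start. The source of structures and energies is OrbMol v2, which is a neural network potential. At the start Fe4 holds carbon monoxide and an amine pincer with two diisopropylphosphino arms. Fe4 also carries H4a and H4b, and N8 carries H8, while ethylene chains join N8 to P3 and to P7. The partner is a ketone: its carbon C5 holds O1, a thiophene ring, and a methylene group that leads on to a phenyl sulfone. As the drawing has it, C5-H4b forms, and Fe4-H4b breaks. In the drawing of the end, Fe4 bears a positive charge and O1 a negative one, and C5 holds the former H4b beside O1, the thiophene ring and the methylene group. H4a and the carbon monoxide stay on Fe4 throughout the drawing.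

The drawing leaves some questions open. How far has H4b travelled at the top? What does H8 do once O1 gains its charge? Do the two ions drift apart at the finish? Which spin state does the complex take? The complex was taken as a singlet throughout.

Turn now to the shape of the complex. Bond lengths at the start and the end are left out, as too few were checked. At the top C5-H4b stands at 1.65 Å, and Fe4-H4b comes to 1.69 Å at the top. O1···H8 is 1.76 Å at the top, while N8-H8 is 1.03 Å at the top. O1-C5 is 1.25 Å at the top. At the top Fe4-H4a comes to 1.52 Å, and at the top Fe4-N8 reads 2.07 Å. Fe4-P3 comes to 2.23 Å at the top, and Fe4-P7 is 2.21 Å at the top. At the end H4b still bridges to Fe4, a contact that is not drawn. At the end H8 is still on N8 and holds O1, and the two ions lie together as a pair.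

Now for the energies, and your question. OrbMol v2 approximates ωB97M-V/def2-TZVPD, and a small network trained at that level on similar steps corrected its electronic energies. Zero-point energy is missing from the electronic energies, and a hydrogen moves in this step. Barriers count from the first minimum, as gas-phase electronic energy. This step has an activation barrier of 6.2 kcal/mol. The start is one located arrangement of the partners, in one conformer, which need not be the lowest. The end lies at 0.4 kcal/mol against the start, which counts as level.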